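`CC[C:6]#[N+:5][CH2-:9].C[C:4]#[C:7]c1ccc(F)cc1`

An ethyl group sits on C6. C6 is bonded to N5, which carries the formal plus charge. N5 is bonded to C9, a methylene end with the formal minus charge. On the other molecule, a methyl group sits on C4 and a fluorophenyl ring sits on C7. C4 and C7 are joined by the triple bond. I write the step down: `CC[C:6]#[N+:5][CH2-:9].C[C:4]#[C:7]c1ccc(F)cc1>>CC[C:6]1=[N:5][CH2:9][C:4](C)=[C:7]1c1ccc(F)cc1`. As drawn, from left to right, this step is a 1,3-dipolar cycloaddition of a nitrile ylide to an alkyne. I see two new bonds: C6-C7 and C9-C4. The product has a five-membered ring.

What would one expect from these structures? The forecaster reasoned that the ylide would offer a high-lying occupied orbital concentrated on C9, which is probably mistaken, as in a simple nitrile ylide that orbital is usually largest on the nitrile carbon, here C6. It reasoned that the alkyne's acceptor orbital would lean toward C4. The forecaster expected the pairing of C9 with C4 to match the coefficients it had assumed. The aryl ring on C7 should stabilise developing charge there. The fluorine should help slightly. The forecaster thought the ethyl group on C6 would work against the step. It expected a cost for bending both linear partners. On the energy released, the forecaster reasoned that two pi bonds would become two strong carbon-carbon single bonds. It expected relief of the dipole's charge separation to add to that. It thought conjugation with the aryl ring would add a little more.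

Now I need energies. Barriers are counted from the separated molecules; unless something else is named they are given in electronic energy, in the gas phase, at ωB97M-V/def2-TZVP//B3LYP-D3(BJ)/def2-SVP. I start with the bare saddle point. The calculation gives a 9.5 kcal/mol barrier in electronic energy above the separated molecules at ωB97M-V/def2-TZVP//B3LYP-D3(BJ)/def2-SVP in the gas phase. On this height, the blind forecast of 9.0 kcal/mol for the barrier in electronic energy above the separated molecules at ωB97M-V/def2-TZVP//B3LYP-D3(BJ)/def2-SVP in the gas phase came out 0.5 kcal/mol too low, which counts as a hit.

I move one kind of energy at a time. With zero-point energy I get a 10.2 kcal/mol barrier in electronic energy with zero-point energy above the separated molecules at ωB97M-V/def2-TZVP//B3LYP-D3(BJ)/def2-SVP in the gas phase. Enthalpy comes next, and I find a 10.0 kcal/mol barrier in enthalpy above the separated molecules at ωB97M-V/def2-TZVP//B3LYP-D3(BJ)/def2-SVP in the gas phase. Then I turn to free energy, which gives a 22.8 kcal/mol barrier in free energy (harmonic, 1 atm) above the separated molecules at ωB97M-V/def2-TZVP//B3LYP-D3(BJ)/def2-SVP in the gas phase. Going from electronic energy to free energy (harmonic, 1 atm) at B3LYP-D3(BJ)/def2-SVP in the gas phase raises the barrier, counted from the separated molecules, by 13.3 kcal/mol. I treat the low modes next and read a 23.6 kcal/mol barrier in free energy (low modes after Grimme, 1 atm) above the separated molecules at ωB97M-V/def2-TZVP//B3LYP-D3(BJ)/def2-SVP in the gas phase.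

One choice remains. The standard state for dissolved species is a fixed molar concentration of each species, where a gas is counted from a fixed pressure. On that footing I have a 20.9 kcal/mol barrier in free energy (harmonic, 1 M) above the separated molecules at ωB97M-V/def2-TZVP//B3LYP-D3(BJ)/def2-SVP in the gas phase. With the low modes after Grimme as well, I have a 21.7 kcal/mol barrier in free energy (low modes after Grimme, 1 M) above the separated molecules at ωB97M-V/def2-TZVP//B3LYP-D3(BJ)/def2-SVP in the gas phase.

Now I ask where the step leads. The path has a reaction energy of -89.3 kcal/mol in electronic energy between the minima at the two ends of the path at ωB97M-V/def2-TZVP//B3LYP-D3(BJ)/def2-SVP in the gas phase. It also has a reaction energy of -83.1 kcal/mol in electronic energy between the minima at the two ends of the path at B3LYP-D3(BJ)/def2-SVP in the gas phase. The step shows a reaction energy of -94.6 kcal/mol in electronic energy between the separate, relaxed molecules of the two sides at ωB97M-V/def2-TZVP//B3LYP-D3(BJ)/def2-SVP in the gas phase. The blind forecast of -62.0 kcal/mol for the reaction energy in electronic energy between the separate, relaxed molecules of the two sides at ωB97M-V/def2-TZVP//B3LYP-D3(BJ)/def2-SVP in the gas phase came out 32.6 kcal/mol too high.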